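A: Start with the drawing, `CC/[CH:3]=[CH:5]/[CH2:6][O:2][C:8]#[N:4]`. C3 bears an ethyl group and is doubly bonded to C5. C5 is joined to the methylene carbon C6, and C6 hangs on O2. O2 is bonded to C8, which is triply bonded to the terminal N4.

B: And the product, `CC[C@H:3]([CH:5]=[CH2:6])[N:4]=[C:8]=[O:2]`?

A: There C3 is a stereocentre with the ethyl group, a vinyl group and N4 on it. N4-C3 forms and O2-C6 breaks. C5-C3 drops to a single bond and C6-C5 rises to a double bond. C8-O2 rises to a double bond as well, and C8-N4 drops from a triple to a double bond. The reacting atoms C3, C5, C6, O2, C8 and N4 make a ring of six atoms at the transition state.

B: What would one say from the structures alone?

A: The forecaster reasoned that this is a sigmatropic shift through one cyclic transition state, so it expected no intermediate. The forecaster judged the product to be the much more stable isomer, so the transition state should look like the reactant. The forecaster argued that the departing fragment could carry negative charge and the allyl part positive charge, so the oxygen-carbon bond should stretch before the nitrogen-carbon bond closes. The forecaster thought such shifts go easily, and it guessed a barrier accordingly.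

B: Then the conventions, please.

A: Throughout, energies are given in electronic energy at B3LYP-D3(BJ)/def2-SVP in the gas phase, unless something else is named, and a barrier is counted from the minimum at the reactant end of the path. Also, by bond order is meant the Wiberg bond order in the IAO basis.

B: How high is the climb?

A: The path itself has a barrier in electronic energy above the minimum at the reactant end of the path at B3LYP-D3(BJ)/def2-SVP in the gas phase that comes to 12.7 kcal/mol. On the same geometries a second functional yields a barrier in electronic energy above the minimum at the reactant end of the path at ωB97M-V/def2-TZVP//B3LYP-D3(BJ)/def2-SVP in the gas phase that comes to 17.2 kcal/mol.

B: And against the estimate?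

A: The blind forecast of 25.0 kcal/mol for the barrier in electronic energy above the minimum at the reactant end of the path at B3LYP-D3(BJ)/def2-SVP in the gas phase came out 12.3 kcal/mol too high.

B: Where on the path does the top sit?

A: In the calculation the transition state lies at 32% of the stretch of the path in which the bonds change. On its position, the blind forecast that the transition state would be early holds: judged by how far the bond changes have come, the transition state is early.

B: Now walk past it. What do the two sigma bonds look like in the middle of the stretch?

A: Look at both ends of the allyl unit at once: at 52% of the stretch of the path in which the bonds change the electronic energy at B3LYP-D3(BJ)/def2-SVP in the gas phase is 9.9 kcal/mol above the minimum at the reactant end of the path, with N4-C3 at 2.24 Å (bond order 0.33), O2-C6 at 2.30 Å (0.16).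

B: Which of the two bonds moves when?

A: Take the breaking bond: O2-C6 reaches half of its change at 26% of the stretch of the path in which the bonds change. For the forming one, N4-C3 reaches half of its change at 65% of that stretch. As to the sequence, the blind forecast that O2-C6 would change before N4-C3 along the path holds: along the path N4-C3 lags behind O2-C6.

B: Is there a resting place anywhere between the two ends?

A: Regarding the profile, the forecast that the path would run in one stage holds: the path runs in one stage.

B: Then finish at the product end. Where do N4 and O2 stand there?

A: With the new stereocentre at C3 in view, at 99% of the stretch of the path in which the bonds change the electronic energy at B3LYP-D3(BJ)/def2-SVP in the gas phase is 17.1 kcal/mol below the minimum at the reactant end of the path, with N4-C3 at 1.53 Å (bond order 0.87), O2-C6 at 2.76 Å (0.01).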